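`C[C@H:2]1[CH:4]=[C:8](C=O)[CH2:6][C:3]1=[O:9]`

What does the group on C8 do to the barrier for loss of carbon monoxide from `C[C@H:2]1[CH:4]=[C:8](C=O)[CH2:6][C:3]1=[O:9]` and from `COC(=O)CC1=C[C@@H](C)C(=O)C1`?

Each reactant is a five-membered ring with one ketone and one ring double bond. In both, C3 is the ketone carbon, C2 carries a methyl group, C6 is a ring methylene, and C4 and C8 are joined by the double bond. C2-C3 and C6-C3 break, and C3 leaves with O9 as carbon monoxide. C2-C4 and C8-C6 rise to double bonds and C3-O9 to a triple bond, while C4-C8 drops to a single bond. The one change stands on C8, which keeps all its neighbours and is bonded to C6, one of the two carbons that lose C3. In one member C8 carries a formyl group, its carbonyl attached directly to the ring. In the other it carries a (methoxycarbonyl)methyl group, where a methylene stands between the ester and C8.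

From these structures the forecaster reasoned that the formyl group would extend the delocalized system of the diene developing over C2, C4, C8 and C6. It argued that pi density emerging on C8 would be drawn partly into the formyl carbonyl and that this should lower the energy of that transition state. The forecaster thought that the conjugated product would make this gain felt along the way. The forecaster judged that the saturated methylene would keep the ester from any electronic reach into the reacting atoms. The forecaster expected the formyl member to have the lower barrier, and it guessed a figure for the gap.

Energies are given in electronic energy at ωB97M-V/def2-TZVP//B3LYP-D3(BJ)/def2-SVP in the gas phase, unless something else is named, and a barrier is counted from the reactant at its lowest located minimum. The blind forecast that the formyl member would have the lower barrier holds: the barrier in electronic energy above the reactant at its lowest located minimum at ωB97M-V/def2-TZVP//B3LYP-D3(BJ)/def2-SVP in the gas phase for the formyl member, 52.9 kcal/mol, is lower than that for the (methoxycarbonyl)methyl member, 54.4 kcal/mol. As to the size of the gap, the blind forecast of 2.5 kcal/mol for the gap by which the formyl member would lie below the other, both barriers taken in electronic energy above the reactant at its lowest located minimum at ωB97M-V/def2-TZVP//B3LYP-D3(BJ)/def2-SVP in the gas phase, came out 1.0 kcal/mol too large, which counts as a hit. Going from one member to the other, the barrier in electronic energy above the reactant at its lowest located minimum at ωB97M-V/def2-TZVP//B3LYP-D3(BJ)/def2-SVP in the gas phase of the (methoxycarbonyl)methyl member lies 1.5 kcal/mol above that of the formyl member.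

Turning to the two transition states, the charges are IAO charges and the bond orders are of Wiberg's kind, in the IAO basis, at B3LYP-D3(BJ)/def2-SVP. The transition state is central in both members.

C6 is the ring methylene bonded to C8. The bond to ask about now is C6-C3. The share of its change in bond order that C6-C3 has made at the transition state of the (methoxycarbonyl)methyl member, 54%, is larger than that at the transition state of the formyl member, 47%. At C6 itself, the charge on C6 at the transition state of the formyl member, -0.25 e, is more positive than that at the transition state of the (methoxycarbonyl)methyl member, -0.28 e.

The other bond at C3 is C2-C3, with the methyl group on C2. The share of its change in bond order that C2-C3 has made at the transition state of the (methoxycarbonyl)methyl member, 60%, is smaller than that at the transition state of the formyl member, 71%. Within the formyl member, C2-C3 is further along than C6-C3 at the transition state of the formyl member. For the two remaining carbons of the breaking bonds, the two members are about the same in the charge on C2 and the charge on C3, all at the transition state.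

Each member ends as an open-chain diene beside carbon monoxide, with the group still on C8. At that end of the step, the reaction energy in electronic energy between the separate, relaxed molecules of the two sides at ωB97M-V/def2-TZVP//B3LYP-D3(BJ)/def2-SVP in the gas phase for the formyl member, 24.5 kcal/mol, and that for the (methoxycarbonyl)methyl member, 23.9 kcal/mol, are about the same.

Does the share of its change in bond order made by C2-C3 go along with the barrier in this pair?

In this pair the lower barrier in electronic energy above the reactant at its lowest located minimum at ωB97M-V/def2-TZVP//B3LYP-D3(BJ)/def2-SVP in the gas phase goes with the larger share of its change in bond order that C2-C3 has made at the transition state.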